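Question: for the addition of `C=N` to `CC(C)N=C=O` that gives `[H]/N=C\C(=O)NC(C)C`, how high is the barrier, and what does the transition state look like?

The forecaster could see the drawn structures, the list of bonds that change, the level and the medium; it could see no number of the calculation. The labelled reaction is `CC(C)[N:9]=[C:4]=O.N=[CH2:2]>>[H]/N=[CH:2]\[C:4](=O)[NH:9]C(C)C`. In the reactants H2 is bonded to C2, the carbon atom of the small imine, and C4 sits between N9 and the oxygen atom of the isocyanate, with the isopropyl group on N9. In the product C2 is bonded to C4 and the former H2 is bonded to N9. C4-C2 forms, N9-H2 forms and C2-H2 breaks, and the reacting atoms C2, H2, N9 and C4 make a ring of four atoms at the transition state.

The forecaster reasoned that H2 on such a carbon atom is neither acidic nor hydridic in any pronounced way. It expected the hydrogen to be handed over inside a small ring whose angle at H2 would be bent away from a straight line, and it expected this to be costly. The forecaster thought that C4 would act as an electrophile toward C2 and that this would help the new carbon-carbon bond. The forecaster judged the breaking of C2-H2 to be the main cost. It also reasoned that the isopropyl group would make N9 somewhat more willing to take up H2, and that the group would not stand in the approach to C4. From all this it guessed its barrier. For the geometry the forecaster expected C2-H2 to be clearly stretched, and it expected N9-H2 to be the somewhat shorter of the two contacts to hydrogen, since it thought H2 would lean toward the more electronegative atom. The forecaster expected a central transition state.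

The RGD1 data set gives the saddle point and the energies: electronic energies at B3LYP-D3/TZVP in the gas phase, each side as the set optimised it, each molecule on its own. Ours, on the set's geometries, are the bond orders (Wiberg, IAO basis) and the IAO charges, at B3LYP-D3(BJ)/def2-SVP. The set assigned the saddle point to this reaction with a trained classifier, and it reports no path followed from it at a DFT level.

The answer takes the hydrogen atom at the saddle point as its opening item. The optimised structure has N9-H2 measuring 1.35 Å at the transition state. For this new contact to nitrogen, the forecast of 1.33 Å for N9-H2 came out 0.02 Å too short, which counts as a hit. On the carbon side of H2 the same structure has C2-H2 measuring 1.37 Å. The forecast of 1.42 Å for C2-H2 came out 0.05 Å too long, which counts as a hit. The remaining side of the ring that is made new shows C4-C2 measuring 1.95 Å, and the bond orders there come as a C4-C2 bond order of 0.40 and an N9-H2 bond order of 0.35. The bond that is given up keeps a C2-H2 bond order of 0.38, while the fourth side of the ring has an N9-C4 bond order of 1.51.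

How far has each bond come? As shares of the whole change, C4-C2 has made 43% of its change in bond order, and N9-H2 has made 40% of its change in bond order. For the bond from carbon to hydrogen, C2-H2 has made 59% of its change in bond order. Over the three, on average the three forming and breaking bonds stand at 47% of their change in bond order, and the calculation adds a synchronicity of 0.87 at the transition state. As to where the saddle point stands between the two sides, the blind forecast that the transition state would be central holds: the transition state is central.

Now the energies. The product side comes with a reaction energy that comes to -18.6 kcal/mol. The back reaction faces an 84.6 kcal/mol reverse barrier above the product. In the forward direction the data set has a 66.0 kcal/mol barrier above the separate reactants. On this height, the blind forecast of 44.0 kcal/mol for the barrier came out 22.0 kcal/mol too low.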